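The groups on the reacting atoms can be read straight off the drawing of the reaction: `[CH:5]#[N+:8][CH2-:2].C/[N:4]=[CH:6]/CC(F)(F)F>>C[N:4]1[CH2:2][N:8]=[CH:5][C@@H:6]1CC(F)(F)F`. The step drawn here, read from left to right, is a 1,3-dipolar cycloaddition of a nitrile ylide to an imine. The nitrile ylide `[CH:5]#[N+:8][CH2-:2]` is a three-atom chain that carries hydrogens alone: C5 bears one hydrogen and a triple bond to N8, N8 bears the formal plus charge, and C2 is a methylene end with the formal minus charge. The imine `C/[N:4]=[CH:6]/CC(F)(F)F` has its double bond between N4 and C6. N4 carries a methyl group, and C6 carries one hydrogen and a methylene that holds a trifluoromethyl group. Two bonds form: C5-C6 joins the hydrogen-bearing end of the ylide to the imine carbon, and C2-N4 joins the methylene end of the ylide to the imine nitrogen. C6-N4 drops to a single bond. What is new in `C[N:4]1[CH2:2][N:8]=[CH:5][C@@H:6]1CC(F)(F)F` is a five-membered ring with formal charges gone, a carbon-nitrogen double bond in place of the triple bond of the ylide, and a stereocentre at C6. One level throughout, B3LYP-D3(BJ)/def2-SVP, geometries and harmonic frequencies included; 298.15 K, ideal gases at 1 atm each; in this class two molecules meet at the saddle point; each barrier is taken from the separated molecules. From electronic to Gibbs free energy a barrier adds three changes: zero-point energy, thermal enthalpy, and entropy times minus the temperature. In electronic energy the barrier is 3.5 kcal/mol, in free energy 17.3 kcal/mol: this step's correction comes to +13.8 kcal/mol. Two molecules become one unit at the saddle point, so free motion turns into vibration: the entropy term alone comes to +12.8 kcal/mol. The class is counted over 30 steps: their median correction is +13.4 kcal/mol, and four in five of them fall between +12.9 kcal/mol and +14.8 kcal/mol; the step told here lies inside that range. To estimate a further step of this class, add 13.4 kcal/mol to its electronic barrier and expect to be within 1.4 kcal/mol, as for at least four in five counted steps. 3.5 kcal/mol plus 13.4 kcal/mol makes 16.9 kcal/mol; computed: 17.3 kcal/mol; the gap, 0.4 kcal/mol, lies inside the margin.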